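`[CH:9]#[N+:1][S-:8].CO[C@H](C)[CH:6]=[O:5]`

Question: which bonds change between the two molecules on the left of this step and the one molecule on the right, and how large a correction does a step of this class carry?

At the reacting carbon C9 of `[CH:9]#[N+:1][S-:8]` the one substituent beyond N1 is a hydrogen, with the formal positive charge on N1 and the formal negative charge on S8. At the reacting carbon C6 of `CO[C@H](C)[CH:6]=[O:5]` sits a hydrogen, and the carbon next to C6 is a stereocentre bearing a methoxy group and a methyl group. The step as drawn is `[CH:9]#[N+:1][S-:8].CO[C@H](C)[CH:6]=[O:5]>>CO[C@H](C)[C@H:6]1[CH:9]=[N:1][S:8][O:5]1`. The step drawn here, read from left to right, is a 1,3-dipolar cycloaddition of a nitrile sulfide to a carbonyl group. This way round is one of two ways in which these two partners could add; calculation alone does not settle which way such partners take in an experiment.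

The product side holds one molecule, `CO[C@H](C)[C@H:6]1[CH:9]=[N:1][S:8][O:5]1`, with a five-membered ring of C6, C9, N1, S8 and O5. Two bonds form: C9-C6 and S8-O5. C6-O5 drops to a single bond. C9-N1, drawn triple on the left, is drawn double on the right. No pair of atoms bonded on the left is parted on the right. The formal charges on N1 and S8 are gone on the product side, and C6 is a stereocentre there.

Energies, geometries and harmonic frequencies alike come from B3LYP-D3(BJ)/def2-SVP, gas phase; both reaction energies are differences between the separate, relaxed molecules of the two sides, product side less reactant side; the class is one in which two molecules become one. The electronic reaction energy of this step, -20.0 kcal/mol, becomes -15.5 kcal/mol with zero-point energy: the correction amounts to +4.5 kcal/mol. The correction is a change in zero-point energy, the energy that every vibration keeps even at absolute zero: one molecule made from two has more vibrations than the two had together. Leaving the class aside and counting all 22,029 computed steps in which two molecules become one, none larger than 28 non-hydrogen atoms, the corrections have their median at +4.5 kcal/mol; +3.4 kcal/mol to +5.6 kcal/mol holds four in five; for a step whose class is not counted, that gives: electronic reaction energy plus 4.5 kcal/mol, margin 1.1 kcal/mol. That count is mostly of cycloadditions, though, and a whole class of any kind can lie outside its margin. In this class by itself 63 steps are counted: a median correction of +3.7 kcal/mol, with four in five from +3.1 kcal/mol to +4.6 kcal/mol; this step lies inside that range. On a further step of the class the estimate of the reaction energy with zero-point energy is its electronic reaction energy plus 3.7 kcal/mol, give or take 0.9 kcal/mol, as far as that range reaches from the median; a margin here is on the correction alone, not on the reaction energy's own accuracy. For this step the coarser estimate, -15.5 kcal/mol, meets the computed value to the tenth. With the class's median instead, -20.0 kcal/mol plus 3.7 kcal/mol makes -16.3 kcal/mol, 0.8 kcal/mol away from the computed -15.5 kcal/mol, inside the class's margin of 0.9 kcal/mol; the nearer estimate is the coarser one. B3LYP-D3(BJ)/def2-SVP puts this step's electronic reaction energy too high: on the same geometries ωB97M-V/def2-TZVP gives -29.8 kcal/mol.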